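Question: how high is the barrier of the step below, and what different values can be quoted for one and the same saddle point?

The step is `N#Cc1cccc([C:6]#[N+:2][N-:8][CH:5]=[CH2:7])c1>>N#Cc1cccc([C:6]2=[N:2][N:8]=[CH:5][CH2:7]2)c1`. On the left, C6 carries an aryl ring with a cyano group in the meta position, and C6 is triply bonded to N2, which bears the positive formal charge. N8, next along the chain, bears the negative formal charge and holds the vinyl group, whose inner carbon is C5 and whose methylene end is C7. C6, N2, N8, C5 and C7 thus make up an open chain of five atoms, with the aryl ring at one end and the methylene group at the other. To reach the right-hand side, C6-C7 forms and closes a ring. C5-C7 drops to a single bond, N8-C5 rises to a double bond, and C6-N2 is drawn double in place of triple. The product holds a five-membered ring with the aryl ring as its one substituent. The step drawn here, read from left to right, is a 1,5-electrocyclisation of an N-vinyl nitrile imine.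

Three questions are open. How high is the saddle point above the reactant? How far does that value move from one kind of energy to the next? What do other levels of theory give on the same geometries?

What follows is electronic energy at ωB97M-V/def2-TZVP on geometries from B3LYP-D3(BJ)/def2-SVP in the gas phase wherever nothing else is named, with each barrier counted from the reactant at its lowest located minimum. For this ring closure the calculation finds a barrier of 13.1 kcal/mol in electronic energy above the reactant at its lowest located minimum at ωB97M-V/def2-TZVP//B3LYP-D3(BJ)/def2-SVP in the gas phase.

Now the kinds of energy, starting from this bare electronic energy. Zero-point energy is the energy of vibration that a molecule retains at absolute zero. Including it gives a barrier of 12.5 kcal/mol in electronic energy with zero-point energy above the reactant at its lowest located minimum at ωB97M-V/def2-TZVP//B3LYP-D3(BJ)/def2-SVP in the gas phase. With enthalpy comes a barrier of 11.7 kcal/mol in enthalpy above the reactant at its lowest located minimum at ωB97M-V/def2-TZVP//B3LYP-D3(BJ)/def2-SVP in the gas phase. Going from electronic energy to enthalpy at B3LYP-D3(BJ)/def2-SVP in the gas phase lowers the barrier, counted from the reactant at its lowest located minimum, by 1.4 kcal/mol. The harmonic treatment of free energy stands at a barrier of 14.0 kcal/mol in free energy (harmonic, 1 atm) above the reactant at its lowest located minimum at ωB97M-V/def2-TZVP//B3LYP-D3(BJ)/def2-SVP in the gas phase. The standard state is the next setting, and the calculation there has a barrier of 14.0 kcal/mol in free energy (harmonic, 1 M) above the reactant at its lowest located minimum at ωB97M-V/def2-TZVP//B3LYP-D3(BJ)/def2-SVP in the gas phase. Treating the low modes after Grimme brings a barrier of 13.4 kcal/mol in free energy (low modes after Grimme, 1 atm) above the reactant at its lowest located minimum at ωB97M-V/def2-TZVP//B3LYP-D3(BJ)/def2-SVP in the gas phase. With the other standard state, that treatment has a barrier of 13.4 kcal/mol in free energy (low modes after Grimme, 1 M) above the reactant at its lowest located minimum at ωB97M-V/def2-TZVP//B3LYP-D3(BJ)/def2-SVP in the gas phase.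

The remaining setting is the level of theory, with the geometries held. On the geometries optimised at B3LYP-D3(BJ)/def2-SVP, the saddle point's and those of the minima on both sides, the barrier in electronic energy above the reactant at its lowest located minimum in the gas phase comes to 17.6 kcal/mol at B3LYP-D3(BJ)/def2-SVP, 16.5 kcal/mol at B3LYP/6-31G(d), 17.7 kcal/mol at PBE0-D3(BJ)/def2-SVP, 17.1 kcal/mol at ωB97X-D/def2-SVP and 13.1 kcal/mol at ωB97M-V/def2-TZVP. Taken one at a time, going from B3LYP-D3(BJ)/def2-SVP to B3LYP/6-31G(d)//B3LYP-D3(BJ)/def2-SVP, in electronic energy in the gas phase, lowers the barrier, counted from the reactant at its lowest located minimum, by 1.1 kcal/mol. In the same way, going from B3LYP-D3(BJ)/def2-SVP to PBE0-D3(BJ)/def2-SVP//B3LYP-D3(BJ)/def2-SVP, in electronic energy in the gas phase, moves the barrier, counted from the reactant at its lowest located minimum, by 0.1 kcal/mol, which counts as about the same. Then, going from B3LYP-D3(BJ)/def2-SVP to ωB97X-D/def2-SVP//B3LYP-D3(BJ)/def2-SVP, in electronic energy in the gas phase, moves the barrier, counted from the reactant at its lowest located minimum, by 0.5 kcal/mol, which counts as about the same.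

Where does the step lead? The step has a -39.0 kcal/mol reaction energy in electronic energy between the minima at the two ends of the path at B3LYP-D3(BJ)/def2-SVP in the gas phase. It has a -51.5 kcal/mol reaction energy in electronic energy between the minima at the two ends of the path at ωB97M-V/def2-TZVP//B3LYP-D3(BJ)/def2-SVP in the gas phase.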